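Notes to self, reading the drawing: `CC(C)(C)/[CH:1]=[CH:5]/[CH2:9][S@@:7](C)=[O:6]>>CC(C)(C)[C@H:1]([O:6][S:7]C)[CH:5]=[CH2:9]`. C1 carries a tert-butyl group and one hydrogen, which puts a quaternary carbon right next to a reacting atom. C1 is double-bonded to C5, and the alkene is drawn trans. C5 carries one hydrogen and no other group. C9 is a methylene that joins C5 to sulfur. S7 carries a methyl group, O6 and C9, and it is a stereocentre as drawn. The reactant is an open-chain sulfoxide with one alkene and no other functional group. Now the change: the sulfoxide oxygen O6 moves across to the far alkene carbon, where C1-O6 forms, and at the other end of the chain C9-S7 breaks. The double bond shifts along the chain: C1-C5 drops to a single bond and C5-C9 rises to a double bond. S7-O6 drops to a single bond. At the transition state the reacting atoms C1, C5, C9, S7 and O6 form a ring of five atoms. In the product, a sulfenate ester, O6 links C1 to S7, C1 is a stereocentre, C9 is a terminal methylene end, and S7 bears O6 and the methyl group. The numbers of 32 reactions of our own computing, each, as drawn, a [2,3]-sigmatropic rearrangement of an allylic sulfoxide or selenoxide (the Mislow-Evans type), stand together on a card (a summary in numbers, counted over reactions of one class) of this reaction's class; these reactions all start from allyl methyl sulfoxide, an allyl methyl sulfoxide with a group on the middle carbon, an (E) group on the far end carbon or two methyl groups on the far end carbon of the allyl part, or a sulfoxide with an unsubstituted allyl group and a carbon group other than methyl on sulfur; their size: 6 to 11 non-hydrogen atoms in all. All energies here are electronic, at ωB97M-V/def2-TZVP//B3LYP-D3(BJ)/def2-SVP in the gas phase, and a barrier is measured from the minimum at the reactant end of the path. From 23.8 kcal/mol to 28.6 kcal/mol run the middle eight tenths of the card's barriers; the median of all is 25.6 kcal/mol. Estimating each member by the median of all the others gives a mean absolute error of 1.6 kcal/mol, and 75% of the members come out within two kcal/mol. This reaction's own estimate, made without it, is 25.6 kcal/mol. Calculated, this reaction's barrier is 23.7 kcal/mol. Among the card's barriers this one lies at the lower edge of the span that holds eight of ten, within 0.1 kcal/mol of that end. The estimate came out 1.9 kcal/mol too high, a miss about as large as the card's mean error of 1.6 kcal/mol. At the saddle point, C1-O6: between 2.02 Å and 2.12 Å in eight of ten of the card's reactions, 2.07 Å by the card's estimate, 2.09 Å in the calculation; C9-S7: between 2.42 Å and 2.54 Å in eight of ten of the card's reactions, 2.49 Å by the card's estimate, 2.48 Å in the calculation.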